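`CO[C:5](=[CH2:7])[O:1][CH2:4]/[CH:2]=[CH:8]/F`

A methoxy group sits on C5 and a fluorine on C8 in the step `CO[C:5](=[CH2:7])[O:1][CH2:4]/[CH:2]=[CH:8]/F>>CO[C:5]([CH2:7][C@H:8](F)[CH:2]=[CH2:4])=[O:1]`. As drawn, from left to right, this step is a Claisen-type [3,3]-sigmatropic rearrangement of an allyl vinyl or allyl aryl ether, sulfide or amine. The reactant is an open chain. C5 carries three groups: the methoxy group, O1, and C7, a methylene carbon joined to it by a double bond. O1 links C5 to a three-carbon chain, C4, C2 and C8. C4 is a methylene carbon, bonded to O1 and C2. C2 bears one hydrogen and is joined to C8 by a double bond. C8 bears one hydrogen and the fluorine, and the fluorine and C4 stand trans across that double bond. C7 bears two hydrogens and nothing else. Read in sequence, C7, C5, O1, C4, C2 and C8 make a chain of six atoms, and its two ends, C7 and C8, are the atoms that must join. In the step, C7-C8 forms and O1-C4 breaks. C5-O1 rises to a double bond, C4-C2 rises to a double bond, C7-C5 drops to a single bond and C2-C8 drops to a single bond. At the saddle point the reacting atoms form a ring of six atoms, a chair. What is new in the product is a methyl ester at C5, with O1 as its carbonyl oxygen, a terminal vinyl group made of C2 and C4, and a stereocentre at C8, which now bears the fluorine, one hydrogen, C7 and C2. Both barriers are electronic energies in the gas phase, counted from the reactant at its lowest located minimum, on geometries from B3LYP-D3(BJ)/def2-SVP. The barrier of this step: 25.5 kcal/mol at M06-2X/def2-TZVP; 24.7 kcal/mol at ωB97M-V/def2-TZVP; the move, -0.8 kcal/mol. Its class, 2,091 steps computed alike, has a median of -1.1 kcal/mol for that change, with eight of ten from -1.6 kcal/mol to -0.2 kcal/mol: this step lies inside that span. The barrier at M06-2X/def2-TZVP with the class's median added came within 0.9 kcal/mol of the barrier at ωB97M-V/def2-TZVP in eight of ten or more of these steps: allow for as much on a next step of the class. This step's own sum, 24.4 kcal/mol, misses its barrier at ωB97M-V/def2-TZVP by 0.3 kcal/mol: within the allowance.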